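`COC(=O)C[C:5]#[N+:2][S-:1].C[C:8]#[C:6]C(F)(F)F`

Four nitrile sulfides meet one alkyne, `C[C:8]#[C:6]C(F)(F)F`, in this series. The alkyne carries a methyl group on C8 and a trifluoromethyl group on C6. In each nitrile sulfide, C5 is triple-bonded to a positively charged N2, and N2 is bonded to a negatively charged S1. The reaction, drawn here for one member as `COC(=O)C[C:5]#[N+:2][S-:1].C[C:8]#[C:6]C(F)(F)F>>COC(=O)C[c:5]1[n:2][s:1][c:8](C)[c:6]1C(F)(F)F`, forms two bonds in every case: C5-C6 and S1-C8. The product `COC(=O)Cc1nsc(C)c1C(F)(F)F` holds a five-membered ring in which sulfur and nitrogen are neighbours.

The members differ in the group on C5, directly on a reacting atom. In `COC(=O)C[C:5]#[N+:2][S-:1]`, the (methoxycarbonyl)methyl group places a methylene between C5 and the ester group. In `COC([C:5]#[N+:2][S-:1])OC`, the dimethoxymethyl group has two methoxy groups on the carbon attached to C5. In `CCC[C:5]#[N+:2][S-:1]`, the propyl group is a plain chain of three carbons. These three groups all join C5 through a saturated carbon, and the first two carry oxygen. In `Fc1c(F)c(F)c([C:5]#[N+:2][S-:1])c(F)c1F`, the pentafluorophenyl group instead joins C5 through a ring carbon.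

From the structures, the forecaster reasoned that the barrier would depend mainly on how nucleophilic the group on C5 leaves the dipole. The propyl group should give the most reactive dipole and the lowest barrier. The ester should withdraw weakly through the intervening methylene, so that member would come next. The two oxygens of the dimethoxymethyl group should drain the dipole more strongly, and its branched carbon would add a further cost. The forecaster expected the highest barrier for the pentafluorophenyl group, which would withdraw strongly and would give up conjugation on bending at C5.

The energies come next. The level is ωB97M-V/def2-TZVP//B3LYP-D3(BJ)/def2-SVP in the gas phase and the energies are given in electronic energy, unless something else is named; a barrier is counted from the separated molecules. The blind forecast that the barriers would rise in the order the propyl member, the (methoxycarbonyl)methyl member, the dimethoxymethyl member and the pentafluorophenyl member stays open: the calculation does not settle it: in rising order of the barrier in electronic energy above the separated molecules at ωB97M-V/def2-TZVP//B3LYP-D3(BJ)/def2-SVP in the gas phase: the pentafluorophenyl member, 7.0 kcal/mol, and the (methoxycarbonyl)methyl member, 7.7 kcal/mol, and the dimethoxymethyl member, 7.7 kcal/mol, and the propyl member, 7.9 kcal/mol, about the same. Across the four members, the calculation gives a range of 0.9 kcal/mol between the lowest and the highest value of the barrier in electronic energy above the separated molecules at ωB97M-V/def2-TZVP//B3LYP-D3(BJ)/def2-SVP in the gas phase in the series.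

Does the reaction energy change from member to member? In rising order of the reaction energy in electronic energy between the separate, relaxed molecules of the two sides at ωB97M-V/def2-TZVP//B3LYP-D3(BJ)/def2-SVP in the gas phase: the (methoxycarbonyl)methyl member, -91.7 kcal/mol, and the pentafluorophenyl member, -91.0 kcal/mol, and the dimethoxymethyl member, -90.9 kcal/mol, about the same; the propyl member, -87.6 kcal/mol.

The next quantity is the S1-C8 distance at the transition state. In rising order of the length of S1-C8 at the transition state: the pentafluorophenyl member, 2.69 Å, and the propyl member, 2.71 Å, and the (methoxycarbonyl)methyl member, 2.72 Å, about the same; the dimethoxymethyl member, 2.76 Å. The other new bond appears in the optimised structures with a C5-C6 distance of 2.37 Å at the transition state of the (methoxycarbonyl)methyl member and a C5-C6 distance of 2.37 Å at the transition state of the dimethoxymethyl member. The remaining two structures have a C5-C6 distance of 2.38 Å at the transition state of the propyl member and a C5-C6 distance of 2.36 Å at the transition state of the pentafluorophenyl member.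

How far have the new bonds come at that point? Bond orders are Wiberg bond orders in the IAO basis, at B3LYP-D3(BJ)/def2-SVP. The transition state is early in all four members. Take the dimethoxymethyl member: C5-C6 has covered 17% of the way to its product bond order at the transition state of the dimethoxymethyl member, and S1-C8 has covered 18% of the way to its product bond order. The pentafluorophenyl structure offers a second case: C5-C6 has covered 16% of the way to its product bond order at the transition state of the pentafluorophenyl member, and S1-C8 has covered 19% of the way to its product bond order. At the transition state of the dimethoxymethyl member, S1-C8 and C5-C6 are about equally far along, and at the transition state of the pentafluorophenyl member, S1-C8 and C5-C6 are about equally far along.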